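The bonds to be made and broken stand in `FC(F)/[N:4]=[CH:2]/[CH:7]=[N+:1]=[N-:9]>>FC(F)[n:4]1[n:9][n:1][cH:7][cH:2]1`: N4-N9 forms, and no bond breaks. As drawn, from left to right, this step is a ring closure of an alpha-diazoimine to a 1,2,3-triazole. The reactant is an open chain running N4, C2, C7, N1, N9. N4 is the imine nitrogen: it bears the difluoromethyl group and is double-bonded to C2, which carries one hydrogen. A single bond joins C2 to C7, the carbon of the diazo group, which also carries one hydrogen. That group runs through N1, with the formal positive charge, to the terminal N9, with the formal negative charge. In the product the new N4-N9 bond closes a five-membered ring of three nitrogens and two carbons, with no formal charges. N4-C2 and C7-N1 drop to single bonds and C2-C7 rises to a double bond. N4 now bears the difluoromethyl group, C2 and N9, and N9 is bonded to N4 and N1. The geometries come from B3LYP-D3(BJ)/def2-SVP; the barriers, electronic energies in the gas phase, count from the reactant at its lowest located minimum. +1.2 kcal/mol: by so much this step's barrier moves from B3LYP-D3(BJ)/def2-SVP, 9.5 kcal/mol, to B3LYP-D3(BJ)/def2-TZVP, 10.7 kcal/mol. The class's own record, 80 steps computed alike: a median move of +1.0 kcal/mol, eight of ten from +0.5 kcal/mol to +1.3 kcal/mol: this step lies inside that span. The barrier at B3LYP-D3(BJ)/def2-SVP with the class's median added came within 0.5 kcal/mol of the barrier at B3LYP-D3(BJ)/def2-TZVP in eight of ten or more of these steps: allow for as much on a next step of the class. With nothing added this step's barriers at B3LYP-D3(BJ)/def2-SVP and at B3LYP-D3(BJ)/def2-TZVP lie 1.2 kcal/mol apart; once the median is added the distance is 0.2 kcal/mol (the sum: 10.5 kcal/mol): within the allowance. This step is not among the 80 steps counted.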